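`FC(F)(F)Oc1ccc([C:6]2=[CH:5][C:2](=[O:8])[C:10](=[O:3])[O:9]2)cc1`

The bonds to be made and broken here are O9-C10, C10-C2 and their neighbours around the ring, all labelled in `FC(F)(F)Oc1ccc([C:6]2=[CH:5][C:2](=[O:8])[C:10](=[O:3])[O:9]2)cc1>>FC(F)(F)Oc1ccc([C:6]([CH:5]=[C:2]=[O:8])=[O:9])cc1.[C-:10]#[O+:3]`. As drawn, from left to right, this step is a loss of carbon monoxide from a furan-2,3-dione to an alpha-oxoketene. The reactant `[O:8]=[C:2]1[CH:5]=[C:6](c2ccc(OC(F)(F)F)cc2)[O:9][C:10]1=[O:3]` is a five-membered ring of four carbons and one oxygen: C6, C5, C2, C10 and O9 in that order round the ring. C6 and C5 share the ring's carbon-carbon double bond. C6 also carries the ring oxygen O9 and a benzene ring, and that benzene ring has a trifluoromethoxy group at the position opposite C6. C5 carries one hydrogen. C2 is a ketone carbon with O8 on it by a double bond. C10 is the neighbouring carbonyl carbon, with O3 on it by a double bond, and it is joined to O9. C10 is the atom that leaves the ring. O9-C10 breaks and C10-C2 breaks: two bonds are broken, none is formed, and the ring is opened. C10 departs with O3 alone, and C10-O3 rises to a triple bond in the carbon monoxide `[C-]#[O+]`. O9 stays on C6, and O9-C6 rises to a double bond. C5-C6 drops to a single bond, and C2-C5 rises to a double bond. O8-C2 is drawn as a double bond on both sides of the arrow. The organic product `[O:8]=[C:2]=[CH:5][C:6](=[O:9])c1ccc(OC(F)(F)F)cc1` is an open chain: C6 is a ketone carbon bearing the benzene ring, and C2 is the ketene carbon, double-bonded to both C5 and O8. Both barriers are electronic energies in the gas phase, counted from the reactant at its lowest located minimum, on geometries from B3LYP-D3(BJ)/def2-SVP. From B3LYP-D3(BJ)/def2-SVP to B3LYP-D3(BJ)/def2-TZVP this step's barrier goes from 28.1 kcal/mol to 25.0 kcal/mol: by -3.1 kcal/mol. The class's own record, 219 steps computed alike: a median move of -3.4 kcal/mol, eight of ten from -4.3 kcal/mol to -2.9 kcal/mol: this step lies inside that span. What to allow for on a next step of this class computed alike: 0.9 kcal/mol around the barrier at B3LYP-D3(BJ)/def2-SVP with the class's median added, as in eight of ten or more of these steps. For this step the sum is 24.7 kcal/mol and the barrier at B3LYP-D3(BJ)/def2-TZVP 25.0 kcal/mol: 0.3 kcal/mol apart, within the allowance.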